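What did the forecaster make of the structures at first sight? The forecaster pictured a shift of the methylamino nitrogen across a chain of three carbons. It reasoned that the nitrogen would have to bridge the three carbons at the saddle point, with both partial bonds expected to be stretched.

What do the drawn structures themselves say? The reactant is `C=[C:6]([C:2](N)=[C:3](N)N)[NH:9]C` and the product is `C=[C:6]=[C:2](N)[C:3](N)(N)[NH:9]C`. N9-C6 breaks and N9-C3 forms. C2-C3 drops to a single bond, and C2-C6 rises to a double bond. The reacting atoms N9, C6, C2 and C3 form a ring of four atoms at the transition state.

How high did the forecaster expect the barrier to be? The forecaster reasoned that the amino groups on the carbon chain would take up positive charge readily. It thought that the nitrogen could therefore depart with negative charge while the carbons carried a cation shared among them. The forecaster argued that this separation of charge would make the shift affordable, so the barrier was expected to stay below that of the same shift in a chain with no such groups.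

Where did the forecaster expect the transition state to lie? The forecaster judged that the step should cost energy, since a conjugated diene with its amino groups would be given up for cumulated double bonds. It inferred that the transition state should then look like the product, so that the forming bond should be the shorter of the two.

What does the geometry at the saddle point look like? The calculation gives 1.58 Å for N9-C3 and 1.78 Å for N9-C6 at the transition state.

How far has each bond come there? A word on the scheme is needed beforehand: bond orders are Wiberg bond orders in the IAO basis and charges are IAO charges, at B3LYP-D3(BJ)/def2-SVP on the data set's geometries. The calculation gives a bond order of 0.81 for N9-C3 at the transition state and a bond order of 0.57 for N9-C6. On the shares of change: N9-C3 has made 83% of its change in bond order, and N9-C6 has made 48% of its change in bond order. In the carbon chain the calculation gives a bond order of 0.97 for C2-C3 and a bond order of 1.57 for C2-C6.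

Where does the charge sit? The calculation finds 0.32 e on C3, 0.08 e on C6 and -0.22 e on N9.

How are the energies counted? Here barriers are counted from the reactant as the data set optimised it on its own; unless something else is named they are given in electronic energy, in the gas phase, at B3LYP-D3/TZVP. The RGD1 data set reports no path followed from this saddle point at a DFT level; it assigned the saddle point to this reaction with a trained classifier; the energies, at B3LYP-D3/TZVP, are the set's own, and the bond orders and charges are ours, at B3LYP-D3(BJ)/def2-SVP on the set's geometries.

How high is the barrier? The calculation gives a barrier in electronic energy at B3LYP-D3/TZVP in the gas phase (above the reactant as the data set optimised it on its own) that comes to 64.3 kcal/mol. For the two sides it gives a reaction energy in electronic energy at B3LYP-D3/TZVP in the gas phase (between the molecules of the two sides, each as the data set optimised it on its own) that comes to 20.8 kcal/mol. For the way back it gives a 43.4 kcal/mol reverse barrier in electronic energy at B3LYP-D3/TZVP in the gas phase (above the product as the data set optimised it on its own).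

What became of the forecast, item by item? On the barrier: the blind forecast of 34.0 kcal/mol for the barrier in electronic energy at B3LYP-D3/TZVP in the gas phase (above the reactant as the data set optimised it on its own) was 30.3 kcal/mol too low. On the forming bond: the blind forecast of 2.05 Å for N9-C3 at the transition state was 0.47 Å too long. On the breaking bond: the forecast of 2.20 Å for N9-C6 was 0.42 Å too long. On the position of the saddle point: the blind forecast that the transition state would be late holds: this is a late transition state.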